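Exam question: in `CC[CH:7]=[N+:6]=[N-:1].FC(F)(F)[C:4]#[CH:9]>>CC[C@H:7]1[N:6]=[N:1][C:4](C(F)(F)F)=[CH:9]1`, which bonds have to be made, which have to be broken, and what barrier does the step have?

As drawn, from left to right, this step is a 1,3-dipolar cycloaddition of a diazo compound to an alkyne.

Two bonds have to be made, C7-C9 and N1-C4, and none has to be broken. The diazo compound `CC[CH:7]=[N+:6]=[N-:1]` reacts through the chain C7, N6, N1. As drawn, C7-N6 and N6-N1 are both double bonds, N6 has a formal positive charge and N1 a formal negative charge. C7 carries one hydrogen and an ethyl group. The alkyne `[CH:9]#[C:4]C(F)(F)F` reacts through its triple bond, C4-C9. C4 carries the trifluoromethyl group and C9 carries one hydrogen.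

The two ends of the diazo chain are the atoms that receive new bonds. C7 pairs with C9, the alkyne carbon with the hydrogen, and N1 pairs with C4, the alkyne carbon with the trifluoromethyl group. C7-N6 drops to a single bond, and C4-C9 drops to a double bond. N6-N1 is drawn as a double bond on both sides of the arrow. The ethyl group and the trifluoromethyl group take no part in the bond changes.

The product `CC[C@@H:7]1[CH:9]=[C:4](C(F)(F)F)[N:1]=[N:6]1` is a ring of five atoms, C7, N6, N1, C4 and C9, with double bonds at N6-N1 and C4-C9 and no formal charges. C7 now bears four different substituents and is drawn as a stereocentre.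

Barriers from the separated molecules, in electronic energy, in the gas phase, on geometries optimised at B3LYP-D3(BJ)/def2-SVP.

From B3LYP/def2-SVP to B3LYP-D3(BJ)/def2-SVP this step's barrier goes from 11.2 kcal/mol to 5.8 kcal/mol: by -5.4 kcal/mol.

Eight of ten of the 226 steps of its class computed alike show a move between -9.7 kcal/mol and -6.2 kcal/mol, with a median of -7.9 kcal/mol: this step lies over the upper end of that span.

Add the class's median to a barrier at B3LYP/def2-SVP: in eight of ten or more of these steps the sum lay within 1.8 kcal/mol of the barrier at B3LYP-D3(BJ)/def2-SVP; on a next step of the class allow for as much.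

For this step the sum did not come within the allowance: 3.3 kcal/mol, 2.5 kcal/mol from its barrier at B3LYP-D3(BJ)/def2-SVP.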